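Student: Here is the step, `C/[CH:1]=[CH:7]/[CH:5]=[CH:3]\[C:6](C=O)=[C:4]=O>>C[C@@H:1]1[CH:7]=[CH:5][CH:3]=[C:6](C=O)[C:4]1=O`, and I cannot see how a chain like this becomes a ring.

Tutor: Which bond closes the ring, and how far has it come when the system stands at the transition state? Start with the drawing. The step drawn here, read from left to right, is a six-electron ring closure of a dienylketene to a cyclohexa-2,4-dienone. At one end of the chain, C1 bears the methyl group and is double-bonded to C7. From C7 the chain runs through C5 and C3 to C6. C6 bears the formyl group and is double-bonded to C4, the ketene carbon that carries the oxygen. The product holds a six-membered ring with a ketone carbonyl.

So the new bond is easy to name: C4-C1 forms. The double bonds shift as well. C6-C3 rises to a double bond, and so does C5-C7. C4-C6 drops to a single bond, C3-C5 drops to a single bond, and C7-C1 drops to a single bond. Three questions are open now. How far has each of these changes come at the transition state? What happens to the charge on the two carbons being joined? And how high is the climb?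

Take the geometry. The optimised structure has C4-C1 at 2.15 Å at the transition state, set against C4-C1 at 1.54 Å at the product end of the path. For the bond orders we need a convention: the charges are IAO charges and the bond orders are of Wiberg's kind, in the IAO basis, at B3LYP-D3(BJ)/def2-SVP. The new bond shows a bond order of 0.31 for C4-C1 at the transition state, and C4-C1 stands at 31% of its change in bond order. This is an early transition state.

What of the shifting double bonds? Among the bonds that end as double bonds, the calculation has a bond order of 1.24 for C6-C3 at the transition state, next to a bond order of 1.27 for C5-C7. The bonds that end as single bonds stand at a bond order of 1.32 for C4-C6, a bond order of 1.57 for C3-C5 and a bond order of 1.53 for C7-C1. Do these changes come in separate stages? Along the path the bonds change in one stage.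

Now the two carbons being joined. The ketene carbon has 0.50 e on C4 at the reactant end of the path, beside 0.41 e on C4 at the transition state. The methyl-bearing carbon has -0.12 e on C1 at the reactant end of the path, beside -0.15 e on C1 at the transition state.

That leaves the energy. The level is ωB97M-V/def2-TZVP//B3LYP-D3(BJ)/def2-SVP in the gas phase and the energies are given in electronic energy, unless something else is named; a barrier is counted from the minimum at the reactant end of the path. The climb to this transition state comes out as a barrier of 10.5 kcal/mol in electronic energy above the minimum at the reactant end of the path at ωB97M-V/def2-TZVP//B3LYP-D3(BJ)/def2-SVP in the gas phase. And where does the step end? Closing the ring comes with a -20.3 kcal/mol reaction energy in electronic energy between the minima at the two ends of the path at ωB97M-V/def2-TZVP//B3LYP-D3(BJ)/def2-SVP in the gas phase.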